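Three bonds have to break here and one has to form. In `C=[C:1](C)[N:5](N)[CH2:9][CH:8]=[O:7]` the aldehyde hydrogen H8 leaves its carbon, so C8-H8 breaks. It ends up on the alkene carbon that carries the nitrogen, so C1-H8 forms. That carbon gives up its nitrogen in the same step: N5-C1 breaks. Finally the aldehyde carbon is cut away from the neighbouring methylene group: C9-C8 breaks.

What is left when all this is done? Three small molecules. C8 and O7 leave as carbon monoxide, `[C-:8]#[O+:7]`. N5 and C9, drawn with a single bond between them in the starting material, are drawn with a double bond in `[CH2:9]=[N:5]N`; C9-N5 rises to a double bond. The isopropenyl group, now carrying the former H8 on C1, is propene, `C=CC`. The whole event written out is `C=[C:1](C)[N:5](N)[CH2:9][CH:8]=[O:7]>>[O+:7]#[C-:8].N[N:5]=[CH2:9].C=[CH:1]C`.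

At the saddle point five of the six named atoms form a ring: H8, C1, N5, C9 and C8. O7 hangs outside that ring on C8, and the C8-O7 bond is the one changing bond that lies outside it.

The saddle point and the minima on either side of it were optimised at B3LYP-D3(BJ)/def2-SVP, and every other level named below is a single point on those structures. As for the bookkeeping, barriers are counted from the minimum at the reactant end of the path; unless something else is named they are given in electronic energy, in the gas phase, at B3LYP-D3(BJ)/def2-SVP.

For somebody who reads a barrier in a paper and wants to know what it is worth, the questions are plain ones. How high is the climb for tearing one molecule into three in a single step? What does each of the other levels make of it? What does the dispersion term do to it?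

For the climb itself the calculation finds a 69.0 kcal/mol barrier in electronic energy above the minimum at the reactant end of the path at B3LYP-D3(BJ)/def2-SVP in the gas phase. With the dispersion term left off, the result is a 69.3 kcal/mol barrier in electronic energy above the minimum at the reactant end of the path at B3LYP/def2-SVP//B3LYP-D3(BJ)/def2-SVP in the gas phase. Next in the series comes a 77.1 kcal/mol barrier in electronic energy above the minimum at the reactant end of the path at M06-2X/def2-TZVP//B3LYP-D3(BJ)/def2-SVP in the gas phase. The last level of the series yields a 76.9 kcal/mol barrier in electronic energy above the minimum at the reactant end of the path at ωB97M-V/def2-TZVP//B3LYP-D3(BJ)/def2-SVP in the gas phase.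

How do the three fragments stand in energy against the starting material? At the geometry's own level the computed value is an 11.0 kcal/mol reaction energy in electronic energy between the minima at the two ends of the path at B3LYP-D3(BJ)/def2-SVP in the gas phase. Leaving the dispersion term off gives a 7.3 kcal/mol reaction energy in electronic energy between the minima at the two ends of the path at B3LYP/def2-SVP//B3LYP-D3(BJ)/def2-SVP in the gas phase. Then comes a 10.0 kcal/mol reaction energy in electronic energy between the minima at the two ends of the path at M06-2X/def2-TZVP//B3LYP-D3(BJ)/def2-SVP in the gas phase. The fourth value is a 7.8 kcal/mol reaction energy in electronic energy between the minima at the two ends of the path at ωB97M-V/def2-TZVP//B3LYP-D3(BJ)/def2-SVP in the gas phase.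

Now the shifts in the barrier. On the dispersion term, at B3LYP-D3(BJ)/def2-SVP, in electronic energy, the D3(BJ) dispersion term moves the barrier, counted from the minimum at the reactant end of the path, by 0.3 kcal/mol, which counts as about the same. Set against B3LYP-D3(BJ)/def2-SVP, M06-2X/def2-TZVP//B3LYP-D3(BJ)/def2-SVP raises the barrier, counted from the minimum at the reactant end of the path, by 8.1 kcal/mol, both in electronic energy in the gas phase. Set against B3LYP-D3(BJ)/def2-SVP, ωB97M-V/def2-TZVP//B3LYP-D3(BJ)/def2-SVP raises the barrier, counted from the minimum at the reactant end of the path, by 7.9 kcal/mol, both in electronic energy in the gas phase.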